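`O=c1o[cH:4][cH:1][cH:7][c:3]1C(F)(F)F.[CH:8]#[CH:6]>>O=C1O[C@H:4]2[CH:1]=[CH:7][C@:3]1(C(F)(F)F)[CH:8]=[CH:6]2`

`O=c1o[cH:4][cH:1][cH:7][c:3]1C(F)(F)F.FC(F)(F)[C:8]#[CH:6]>>O=C1O[C@@H:4]2[CH:1]=[CH:7][C@@:3]1(C(F)(F)F)[C:8](C(F)(F)F)=[CH:6]2`

One class holds both reactions shown: taken from left to right as drawn, either one is a Diels-Alder reaction of a 2-pyrone with an alkyne.

The left-hand side of both reactions holds the same pyrone, with a trifluoromethyl group on C3, the carbonyl carbon bonded to C3 and the ring oxygen bonded to C4. Its partner on the left-hand side is an alkyne whose triple bond joins C8 and C6, with a hydrogen atom on C6. On the right-hand side of each reaction stands one molecule, a bridged bicycle. C3 and C4 are its bridgehead atoms, joined by the lactone bridge, by C7 and C1, and by C8 and C6.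

In both the hydrogen member and the trifluoromethyl member, the right-hand side has two bonds that the left-hand side has not: C3-C8 and C4-C6. No bond is gone in either reaction. In the pyrone ring as drawn, C3-C7 and C1-C4 drop to a single bond, and C7-C1 rises to a double bond. C8-C6 is drawn triple on the left-hand side and double on the right-hand side.

The one group that is changed sits on C8: a hydrogen atom in the hydrogen member, a trifluoromethyl group in the trifluoromethyl member. On the left-hand side this group stands on an alkyne carbon, directly on an atom whose bonds change. On the right-hand side it stands on the same atom, C8, which is now bonded to C3 and to C6.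

Either member's reaction energy is a difference between the separate, relaxed molecules of the two sides: right-hand side less left-hand side; lower means further towards the negative; at 1.0 kcal/mol or less apart, two reaction energies are too close to call; at neither level is a structure relaxed again: reactants and products stand as optimised at B3LYP-D3(BJ)/def2-SVP; what is compared throughout is the electronic reaction energy in the gas phase.

The hydrogen member has a reaction energy of -31.8 kcal/mol at B3LYP/def2-SVP, the trifluoromethyl member one of -30.4 kcal/mol, so that the hydrogen member lies 1.4 kcal/mol lower.

The reaction energies at B3LYP-D3(BJ)/def2-SVP are -38.8 kcal/mol (the hydrogen member) and -39.7 kcal/mol (the trifluoromethyl member): too close to call, the difference being 0.9 kcal/mol.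

The trifluoromethyl member's reaction energy less the hydrogen member's equals the energy of an exchange on paper, in which the trifluoromethyl member's reaction runs forwards and the hydrogen member's backwards.

The hydrogen member's reaction energy shifts by -7.0 kcal/mol between B3LYP/def2-SVP and B3LYP-D3(BJ)/def2-SVP; the trifluoromethyl member's shifts by -9.3 kcal/mol; the difference reads +1.4 kcal/mol at B3LYP/def2-SVP and -0.9 kcal/mol at B3LYP-D3(BJ)/def2-SVP and so changes by 2.3 kcal/mol.

From 320 reactions of this class 550 pairs were formed and counted: a reaction energy shifts by 8.9 kcal/mol in the median, a difference by 1.2 kcal/mol (sizes only); eight in ten differences change by 2.3 kcal/mol at most; of 433 pairs with a lower member at B3LYP/def2-SVP, that member is still the lower at B3LYP-D3(BJ)/def2-SVP in 377, the other one in 4, and the call is too close in 52; this pair is one of the pairs counted for the class.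

If a further pair from the class is to be judged, the difference at B3LYP/def2-SVP serves as the estimate at B3LYP-D3(BJ)/def2-SVP, to within 2.3 kcal/mol eight times out of ten; the ranking is kept in 377 of 433 ranked pairs; for a single reaction energy the median shift is 8.9 kcal/mol: at least twice a difference's 1.2 kcal/mol; the accuracy of either level is not what these counts test.

Carried over unchanged, this pair's difference would be off by 2.3 kcal/mol, within the 2.3 kcal/mol allowed; at B3LYP/def2-SVP the lower reaction energy belongs to the hydrogen member; at B3LYP-D3(BJ)/def2-SVP the call is too close.

How often such an estimate holds was counted on some computed cases of the class; for further cases it may hold less often.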